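In `CC(C)(C)[C@H:6]([O:4][CH:9]=[CH2:5])[CH:1]=[CH2:2]` the carbon C6 bears a tert-butyl group, the ether oxygen O4 and the vinyl group made of C1 and C2. The oxygen O4 carries a second vinyl group, made of C9 and C5. The two methylene ends, C2 and C5, are unbonded in the reactant and joined in the product `CC(C)(C)/[CH:6]=[CH:1]\[CH2:2][CH2:5][CH:9]=[O:4]`. Reading the two structures side by side gives the bond changes. C5-C2 forms and O4-C6 breaks. C9-O4 rises to a double bond, which makes the aldehyde, and C6-C1 rises to a double bond next to the tert-butyl group. C5-C9 drops to a single bond, and C1-C2 drops to a single bond. The reacting atoms form a ring of six atoms at the transition state, and the optimised saddle point has the boat shape. How high does this saddle point stand, and how does the answer depend on the kind of energy and on the level that is quoted? A convention comes before any value: energies are given in electronic energy at ωB97M-V/def2-TZVP//B3LYP-D3(BJ)/def2-SVP in the gas phase, unless something else is named, and a barrier is counted from the reactant at its lowest located minimum. Under this convention the calculation finds a barrier in electronic energy above the reactant at its lowest located minimum at ωB97M-V/def2-TZVP//B3LYP-D3(BJ)/def2-SVP in the gas phase that comes to 41.1 kcal/mol. What does the zero-point energy do to it? With this term included, the result is a barrier in electronic energy with zero-point energy above the reactant at its lowest located minimum at ωB97M-V/def2-TZVP//B3LYP-D3(BJ)/def2-SVP in the gas phase that comes to 40.0 kcal/mol. The thermal terms come next, and the same saddle point then has a barrier in enthalpy above the reactant at its lowest located minimum at ωB97M-V/def2-TZVP//B3LYP-D3(BJ)/def2-SVP in the gas phase that comes to 39.6 kcal/mol. The free energy of activation is the free energy of the transition state counted from that of the reactant. In its harmonic form the step shows a barrier in free energy (harmonic, 1 atm) above the reactant at its lowest located minimum at ωB97M-V/def2-TZVP//B3LYP-D3(BJ)/def2-SVP in the gas phase that comes to 40.8 kcal/mol. The treatment of the low modes is the next choice, and it leads to a barrier in free energy (low modes after Grimme, 1 atm) above the reactant at its lowest located minimum at ωB97M-V/def2-TZVP//B3LYP-D3(BJ)/def2-SVP in the gas phase that comes to 40.6 kcal/mol. The standard state comes next, and the computed value is then a barrier in free energy (low modes after Grimme, 1 M) above the reactant at its lowest located minimum at ωB97M-V/def2-TZVP//B3LYP-D3(BJ)/def2-SVP in the gas phase that comes to 40.6 kcal/mol. What do other levels give on the same geometries? Side by side, with the saddle point and the minima on both sides kept as optimised at B3LYP-D3(BJ)/def2-SVP, the barrier in electronic energy above the reactant at its lowest located minimum in the gas phase comes to 33.7 kcal/mol at B3LYP-D3(BJ)/def2-SVP, 32.5 kcal/mol at B3LYP-D3(BJ)/6-31G(d), 42.5 kcal/mol at M06-2X/6-31G(d) and 41.1 kcal/mol at ωB97M-V/def2-TZVP. Against the geometry's own level, going from B3LYP-D3(BJ)/def2-SVP to B3LYP-D3(BJ)/6-31G(d)//B3LYP-D3(BJ)/def2-SVP, in electronic energy in the gas phase, lowers the barrier, counted from the reactant at its lowest located minimum, by 1.3 kcal/mol. In the same comparison, going from B3LYP-D3(BJ)/def2-SVP to M06-2X/6-31G(d)//B3LYP-D3(BJ)/def2-SVP, in electronic energy in the gas phase, raises the barrier, counted from the reactant at its lowest located minimum, by 8.8 kcal/mol.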